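`C[n:5]1[n:2][n:3][c:9](-c2ccccc2C2CC2)[n:6]1`

Two substituents sit on the ring of the reactant: a methyl group on N5 and an aryl group on C9. N6 stands between these two atoms and carries no group of its own. The aryl group is a phenyl ring bonded to C9 through one of its carbons, and the ring carbon next to that one bears a cyclopropyl group. The reactant is `C[n:5]1[n:2][n:3][c:9](-c2ccccc2C2CC2)[n:6]1`, a five-membered ring of four nitrogen atoms and one carbon atom. Read round the ring from the methylated atom, the sequence is N5, N2, N3, C9, N6, and N6 is bonded back to N5. N2 and N3 carry no substituents; they are bonded to each other, N2 to N5 and N3 to C9. The reaction opens this ring at two places: C9-N3 breaks and N5-N2 breaks in the same step. N2 and N3 leave the ring as a pair, and in the product `N#N` they are joined by a triple bond. The other three ring atoms stay connected as an open chain, `C[N-:5][N+:6]#[C:9]c1ccccc1C1CC1`. In this chain C9 is joined to N6 by a triple bond, N6 bears a formal positive charge and N5 a formal negative charge. The methyl group stays on N5, at one end of the chain. The aryl group stays on C9, at the other end, and its cyclopropyl group remains on the ring carbon next to the point of attachment. One molecule of reactant thus gives two molecules of product: the open chain, which carries both substituents, and dinitrogen.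

A card of this reaction's class is counted over 39 reactions that we have computed ourselves, each with a path that joins its two ends; each is, as drawn, a loss of dinitrogen from a 2,5-disubstituted tetrazole to a nitrile imine; all of them have an acceptor group, an alkyl group or a substituted alkyl group as their varied group; this reaction, of which the same holds, is not among them. The level is ωB97M-V/def2-TZVP//B3LYP-D3(BJ)/def2-SVP in the gas phase, the energies are electronic, and a barrier counts from the minimum at the reactant end of the path. On the card the middle eight tenths of the barriers run from 45.7 kcal/mol to 52.9 kcal/mol, around a median of 51.5 kcal/mol: that median is the estimate for this reaction. As an estimate for a member left out, the median of the others has a mean absolute error of 2.3 kcal/mol; for 79% of the members it lies within two kcal/mol. This reaction's barrier from the calculation itself is 49.1 kcal/mol. This barrier lies inside the span in which eight of ten of the card's barriers lie. The estimate missed by 2.4 kcal/mol, too high; that is about as large as the card's mean error of 2.3 kcal/mol. At the saddle point, for C9-N3 eight of ten of the card's reactions have 1.78 Å to 1.83 Å; their median, the estimate, is 1.81 Å, and the calculation gives 1.83 Å, 0.02 Å from it; for N5-N2 eight of ten of the card's reactions have 2.13 Å to 2.26 Å; their median, the estimate, is 2.16 Å, and the calculation gives 2.09 Å, 0.07 Å from it. As judged by how far its bonds have changed, the saddle point is late.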